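The bonds that have to be made in `C/[N+:3]([O-:7])=[CH:8]/c1ccccc1F.FC(F)(F)[C:6]#[CH:1]>>C[N:3]1[O:7][C:6](C(F)(F)F)=[CH:1][C@H:8]1c1ccccc1F` are C8-C1 and O7-C6; the bonds that stay in place with a reduced drawn order are C8-N3 and C1-C6. The step drawn here, read from left to right, is a 1,3-dipolar cycloaddition of a nitrone to an alkyne.

The left-hand molecule is the nitrone, in which N3 carries a methyl group, a bond to O7 and a double bond to C8. N3 bears the formal positive charge and O7 the formal negative charge. C8 carries one hydrogen and a phenyl ring with a fluorine on the ring carbon adjacent to the point of attachment. The other molecule is a terminal alkyne: C1 carries one hydrogen, C6 carries a trifluoromethyl group, and a triple bond joins the two carbons.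

The new bonds pair the ends of the two molecules in one specific way. C8, the nitrone carbon, bonds to C1, the alkyne carbon with the hydrogen. O7 bonds to C6, the alkyne carbon with the trifluoromethyl group. C8-N3 drops to a single bond, and C1-C6 is a double bond in the product. N3-O7 is a single bond as drawn on both sides of the arrow.

The product is uncharged and holds a new five-membered ring, closed by the two new bonds. C8 is now a stereocentre, with one configuration as drawn, and the trifluoromethyl group stands on the ring carbon bonded to O7.

Counted from the separated molecules: electronic energies, gas phase, geometries from B3LYP-D3(BJ)/def2-SVP throughout. -7.9 kcal/mol: by so much this step's barrier moves from B3LYP/def2-SVP, 14.7 kcal/mol, to B3LYP-D3(BJ)/def2-SVP, 6.8 kcal/mol. Its class, 194 steps computed alike, has a median of -7.7 kcal/mol for that change, with eight of ten from -9.1 kcal/mol to -6.1 kcal/mol: this step lies inside that span. A next step of this class computed alike: its barrier at B3LYP/def2-SVP plus the class's median, give or take 1.6 kcal/mol, is what to expect at B3LYP-D3(BJ)/def2-SVP: it held in eight of ten or more of these steps. On this step itself 14.7 kcal/mol with the median added gives 7.0 kcal/mol, 0.2 kcal/mol from the 6.8 kcal/mol at B3LYP-D3(BJ)/def2-SVP: within that allowance; taken as it is, the barrier at B3LYP/def2-SVP misses that at B3LYP-D3(BJ)/def2-SVP by 7.9 kcal/mol; this step is itself among the 194 steps counted.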